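`N#CC[N:9]=[N+:7]=[N-:2].NC(=O)[CH:3]=[CH2:4]`

N9-C3 and N2-C4 are the two bonds to be made in `N#CC[N:9]=[N+:7]=[N-:2].NC(=O)[CH:3]=[CH2:4]>>N#CC[N:9]1[N:7]=[N:2][CH2:4][C@H:3]1C(N)=O`.

The step drawn here, read from left to right, is a 1,3-dipolar cycloaddition of an azide to an alkene.

What stands on the left? The azide has a cyanomethyl group on N9. N9 is double-bonded to N7, and N7 is double-bonded to N2; as drawn, N7 bears the formal positive charge and N2 the formal negative one. Its partner is acrylamide: C3 carries the carboxamide group and one hydrogen, and C4 is the methylene end of the double bond C3-C4.

What stands on the right? One neutral molecule with a five-membered ring of three nitrogens and two carbons, running N9, N7, N2, C4, C3 and back to N9. The cyanomethyl group is on ring atom N9. C3 carries the carboxamide group and is a stereocentre, drawn as a single configuration.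

Which ends meet? N9, the azide nitrogen with the cyanomethyl group, bonds to C3, the carbon with the carboxamide group. The terminal nitrogen N2 bonds to the methylene end C4.

What is lost? No pair of atoms comes apart. N9-N7 drops to a single bond, and C3-C4 drops to a single bond.

A reaction energy is the difference between the separate, relaxed molecules of the two sides; the geometries come from B3LYP-D3(BJ)/def2-SVP and stay the same at both levels; all energies are electronic energies in the gas phase.

This step's reaction energy reads -30.9 kcal/mol at B3LYP-D3(BJ)/def2-SVP and -33.7 kcal/mol at ωB97M-V/def2-TZVP; that is a shift of -2.8 kcal/mol.

Among the 636 steps counted for this class, the median shift is -2.8 kcal/mol, with eight of ten between -3.9 kcal/mol and -1.6 kcal/mol; this step is among those counted and lies inside that span.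

On a further step of the class, its reaction energy at B3LYP-D3(BJ)/def2-SVP less 2.8 kcal/mol stands for the one at ωB97M-V/def2-TZVP; 1.2 kcal/mol is the margin, that span's farthest reach from its median; it is the shift's spread that the margin measures: how near either level comes to the true value is another matter.

On this step -30.9 kcal/mol less 2.8 kcal/mol gives -33.7 kcal/mol, which is the value computed at ωB97M-V/def2-TZVP to the tenth.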